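Start at the reactant end of the path, before any bond has started to change, with the diazo ketone `CCCCC(=O)C=[N+]=[N-]`. The whole change as drawn, with the reacting atoms labelled, is `CCC[CH2:7][C:2](=O)[CH:4]=[N+:1]=[N-:9]>>CCC[CH2:7][CH:4]=[C:2]=O.[N:1]#[N:9]`. The step drawn here, read from left to right, is a Wolff rearrangement.

Take the reactant atom by atom. C2 is the carbonyl carbon: it holds the oxygen by a double bond and has two carbon neighbours, C7 and C4. C7 is a methylene carbon with two hydrogens, and it is the point where the butyl group is attached to C2; from C7 the chain continues as an unbranched propyl group. C4 stands on the other side of the carbonyl and carries one hydrogen and the diazo group. In that group C4 is joined to N1 by a double bond, and N1 is joined to N9 by another. N1 has a formal plus charge, and N9, the terminal nitrogen, has a formal minus charge. The molecule as a whole is neutral.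

On the right stand two molecules. One is nitrogen, `[N:1]#[N:9]`, made of N1 and N9 alone. The other is the ketene `CCCCC=C=O`, an open chain like the reactant.

Now compare the two drawings, bond by bond. One bond forms and two break. C7-C4 forms. C7-C2 breaks. C4-N1 breaks. The butyl group has therefore moved across from C2 to the neighbouring C4, and C4 has traded N1 for C7. C2-C4, drawn single on the left, rises to a double bond. N1-N9 rises to a triple bond. The formal charges on N1 and N9 are gone in the products.

Look at what each reacting atom bears at the product end. C4 keeps its one hydrogen and now carries the butyl group as well as C2. C2 has two neighbours left, C4 and the oxygen, and the carbon-oxygen bond is drawn double on both sides of the reaction. C7 keeps its two hydrogens and its propyl group, and its one new neighbour is C4.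

Counted from the minimum at the reactant end of the path, the energies are electronic, at B3LYP-D3(BJ)/def2-SVP in the gas phase; how far a bond has come is measured by the share made of its change in Wiberg bond order from end to end of the path. 43.9 kcal/mol is the barrier, -22.2 kcal/mol the reaction energy. The saddle point in numbers: C7-C4 2.23 Å (bond order 0.17), C7-C2 1.59 Å (bond order 0.80) and C4-N1 2.18 Å (bond order 0.22). There the three forming and breaking bonds have come 39% of their way on the mean; in its class, 90 steps computed alike, the median is 40% and eight of ten lie between 39% and 41%: this step lies at the lower edge of that span, within a point of its end. Cut in two at their median reaction energy, -23.2 kcal/mol, these steps stand so: the more downhill half has its saddle points at a median of 40%, the other half at 40%: within a point of each other: in this class the two halves do not part; this step is of the less downhill half. From class to class: of the 87 classes computed alike, the third whose median reaction energies are the most downhill (-107.9 kcal/mol to -31.5 kcal/mol) has its classes' saddle points at a median of 27%, the middle third 39%, the third at the uphill end (-9.5 kcal/mol to +39.7 kcal/mol) 51%; this step's class, at -23.2 kcal/mol, is of the middle third; for related steps textbooks know this direction, the more downhill the earlier the saddle point, as the Hammond postulate. On a next step of this step's class allow for one point to either side of the class's median: eight of ten or more of its steps lie within that. With the geometries unchanged, a better level, ωB97M-V/def2-TZVP, gives this step a barrier of 33.6 kcal/mol. For steps of this kind ωB97M-V/def2-TZVP puts the reaction energy about 10 kcal/mol lower than B3LYP-D3(BJ)/def2-SVP does, which would make it about -32 kcal/mol for this step. At ωB97M-V/def2-TZVP the median reaction energy for this step's class would be about -33 kcal/mol in place of -23.2 kcal/mol.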